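The bonds to make and break can be read straight off `O=C[C:2]#[C:5][CH2:4][O:3][CH:6]=[CH2:9]>>O=C[C:2]([CH2:9][CH:6]=[O:3])=[C:5]=[CH2:4]`: C9-C2 forms and O3-C4 breaks. The step drawn here, read from left to right, is a propargyl Claisen-type [3,3]-sigmatropic rearrangement to an allene. The reactant is an open chain with no ring in it. O3 is an ether oxygen with two different carbons on it. On one side stands C6, which bears one hydrogen and is double-bonded to C9, a methylene end. On the other side stands C4, a methylene carbon joined to C5. C5 and C2 share a triple bond, and C2 carries an aldehyde group, whose carbon and oxygen stay out of the bond changes. The reacting atoms run along the bonds as C9, C6, O3, C4, C5, C2, with C9 and C2 at the two ends of that stretch. The new bond C9-C2 joins those two ends, and at the transition state the reacting atoms form a ring of six atoms. Four further bonds change as drawn: C6-O3 rises to a double bond, C9-C6 drops to a single bond, C4-C5 rises to a double bond, and C5-C2 goes from a triple bond to a double bond. No hydrogen moves. In the product, O3 is the oxygen of a new aldehyde group on C6, and C9 is a methylene carbon between C6 and C2. C2 bears that new side chain and its original aldehyde group, and C2, C5 and C4 make up the allene, with C4 as its methylene end. Both barriers are electronic energies in the gas phase, counted from the reactant at its lowest located minimum, on geometries from B3LYP-D3(BJ)/def2-SVP. Between M06-2X/def2-TZVP and ωB97M-V/def2-TZVP this step's barrier moves by -1.4 kcal/mol: from 27.4 kcal/mol to 26.0 kcal/mol. Of its class 112 steps are computed alike: for them that move has a median of -1.2 kcal/mol, and eight of ten lie between -1.8 kcal/mol and -0.9 kcal/mol: this step lies inside that span. The barrier at M06-2X/def2-TZVP with the class's median added came within 0.6 kcal/mol of the barrier at ωB97M-V/def2-TZVP in eight of ten or more of these steps: allow for as much on a next step of the class. On this step itself 27.4 kcal/mol with the median added gives 26.2 kcal/mol, 0.2 kcal/mol from the 26.0 kcal/mol at ωB97M-V/def2-TZVP: within that allowance.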